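How high is the barrier when this aryl group moves from the metal onto the alkene? Here is the step, from start to end: `[Pd+:3]<-1<-2(<-[P:5](C)(C)c3c([P:2]2(C)C)cccc3)(<-[CH2:6]=[CH2:4]1)[c:1]1ccc2c(n(C(C)C)cc2CNCC2CCCCC2)c1>>[Pd+:3]<-12<-3(<-[P:2](c4ccccc4[P:5]3(C)C)(C)C)<-[cH]3c4c(cc[c:1]13[CH2:6][CH2:4]2)c(CNCC1CCCCC1)cn4C(C)C`. The step is the shift of an aryl carbon from cationic palladium to a bound alkene. An arrow in the drawing marks a ligand atom that lends electrons to the metal, and neighbouring carbons with arrows are held side-on as one unit. Both energies and geometries are those of a neural network potential named OrbMol v2.

Start with what sits on the metal. Pd3 carries the aryl carbon C1, which belongs to the benzene ring of an indole. The indole nitrogen bears an isopropyl group, and the neighbouring ring carries a side chain with a secondary amine and a cyclohexyl group at its far end. In the starting complex Pd3 carries bis(dimethylphosphino)benzene. P2 and P5 are its phosphorus atoms, and they form a chelate ring with Pd3. The ethene carbons C4 and C6 complete the set of atoms on the metal. The whole bears a single positive charge overall, with no counterion. As drawn, C1-C6 forms, Pd3-C6 breaks, Pd3-C1 loosens, Pd3-C4 goes from a dative to a single bond and C4-C6 drops from a double to a single bond. In the end drawing, C4 is still bonded to Pd3, and C6 now links C4 to the indole.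

The drawing leaves some questions open. Which groups stand across the metal from each other? At the start C1 stands across Pd3 from P5, at the end C4 from P2, and no rearranged form was calculated. Does the alkene have to turn before it can react? The alkene starts near the plane of the other ligands, so no turn from an upright form is in the barrier. Where does the ring go once it has moved? The ring that moved stays on Pd3 at the end, side-on through C1 and its neighbour.

Now take the shape at the three points. C1-C6 is 2.75 Å at the outset, 2.09 Å at the top and 1.52 Å at the finish. At the outset Pd3-C1 is 2.06 Å, at the top 2.13 Å. Pd3-C6 passes from 2.34 Å at the outset to 2.30 Å at the top and to 2.69 Å at the finish. C4-C6 passes from 1.36 Å through 1.42 Å at the top to 1.53 Å. Pd3-C4 is 2.12 Å at the top and 2.06 Å at the finish. At the outset the angle C1-Pd3-C4 is 107°, at the top 93°. Pd3-P5 measures 2.28 Å at the top, against 2.34 Å at the outset and 2.22 Å at the finish. At the top Pd3-P2 comes to 2.30 Å; it is 2.25 Å at the outset and 2.34 Å at the finish.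

OrbMol v2 imitates ωB97M-V/def2-TZVPD; a small network taught at that level on like steps corrected the electronic energies. Now for the energies. Counting starts at the first minimum, with gas-phase electronic energy, unless noted. The path crosses a saddle point 6.4 kcal/mol above the start in electronic energy, and the step carries a free energy barrier of 8.7 kcal/mol at 298 K and one atmosphere (Grimme's treatment of low modes). The path began from one starting conformer. The step ends 24.9 kcal/mol below its start in electronic energy. That leaves 31.3 kcal/mol in electronic energy for the reverse step. The correction enters the electronic energy only, and the thermal terms are the potential's own. The free energy of the step at 298 K comes to -21.4 kcal/mol. Just this one step of the cycle was computed.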